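Read as drawn, `O=[C:5]1[CH2:7]/[C:2](=C\OC(F)(F)F)[O:9]1>>O=[C:5]=[CH2:7].FC(F)(F)OC=[C:2]=[O:9]` has a carbonyl oxygen on C5, two hydrogens on C7, and on C2 an exocyclic double bond to a carbon that bears one hydrogen and a trifluoromethoxy group.

As drawn, from left to right, this step is a [2+2] cycloreversion of a 4-alkylidene beta-lactone to two ketenes.

The reactant `O=[C:5]1[CH2:7]/[C:2](=C\OC(F)(F)F)[O:9]1` holds a four-membered ring, with the atoms in the sequence C5, C7, C2, O9. C5 is an acyl carbon: it carries the exocyclic carbonyl oxygen and is bonded to the ring oxygen O9, which makes C5-O9 the ester link of the ring. O9 joins that acyl carbon to C2, the vinylic carbon of the ring. C7 is the ring's methylene carbon, bonded to C5 on one side and to C2 on the other, and it carries no substituent beyond its two hydrogens. The trifluoromethoxy group stands on the exocyclic carbon, one atom away from C2, and on no ring atom. Its oxygen links that exocyclic carbon to a carbon with three fluorines.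

Two ring bonds that share no atom are lost: C7-C2 breaks and C5-O9 breaks. The two ring bonds that remain change as well: C7-C5 rises to a double bond, and O9-C2 rises to a double bond. The exocyclic double bond at C2 is drawn double on both sides of the arrow. The new molecules are `[CH2:7]=[C:5]=O`, in which C5 bears its carbonyl oxygen and a double bond to C7, and `[O:9]=[C:2]=COC(F)(F)F`, in which C2 bears double bonds to O9 and to the carbon with the trifluoromethoxy group.

Electronic energies in the gas phase, barriers from the reactant at its lowest located minimum; both levels on geometries from B3LYP-D3(BJ)/def2-SVP.

From M06-2X/def2-TZVP to ωB97M-V/def2-TZVP this step's barrier goes from 44.3 kcal/mol to 44.4 kcal/mol: by +0.1 kcal/mol.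

That move has a median of +0.5 kcal/mol in its class (55 steps computed alike) and runs from +0.1 kcal/mol to +1.0 kcal/mol in eight of ten: this step lies at the lower edge of that span.

A small median move, +0.5 kcal/mol: what counts on a next step of this class computed alike is the allowance, 0.5 kcal/mol around the barrier at M06-2X/def2-TZVP with the median added: it held in eight of ten or more of these steps.

This step's own sum, 44.8 kcal/mol, misses its barrier at ωB97M-V/def2-TZVP by 0.4 kcal/mol: within the allowance; taken as it is, the barrier at M06-2X/def2-TZVP misses that at ωB97M-V/def2-TZVP by 0.1 kcal/mol; this step is itself among the 55 steps counted.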